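`C[C@H:3]([C:7](C(F)(F)F)=[O:4])[Si:1](C)(C)C`

A trimethylsilyl group and a methyl group sit on the same carbon, C3, and the next carbon, C7, carries a trifluoromethyl group and a carbonyl oxygen, O4, in the reaction as drawn: `C[C@H:3]([C:7](C(F)(F)F)=[O:4])[Si:1](C)(C)C>>C/[CH:3]=[C:7](\C(F)(F)F)[O:4][Si:1](C)(C)C`.

As drawn, from left to right, this step is a 1,3-shift of a silyl group from carbon to oxygen.

The left-hand molecule is an open-chain ketone with no ring. Its carbonyl carbon C7 bears O4 through a double bond, the trifluoromethyl group and C3. C3 is a stereocentre, drawn with a defined configuration, and its four partners are a hydrogen, a methyl group, Si1 and C7. Si1 bears three methyl groups and C3, and O4 has no bond to anything but C7. Si1 and O4 stand at the two ends of the chain Si1, C3, C7, O4, and neither carries a formal charge. No atom enters or leaves, so the two sides of the arrow are isomers. The three methyl groups on silicon, the trifluoromethyl group on C7, and the hydrogen and methyl group on C3 all stay where they are.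

Four bonds change. Si1-O4 forms, and Si1-C3 breaks. C3-C7 rises to a double bond, and C7-O4 drops to a single bond. The right-hand molecule is a silyl enol ether, in which O4 links C7 to Si1. C3 now bears its hydrogen, its methyl group and the double bond to C7, and it is no longer a stereocentre. That double bond is drawn with a defined geometry, with the methyl group and the trifluoromethyl group on the same side and O4 on the opposite side.

In this class one molecule passes through the saddle point; level, geometries and harmonic frequencies: B3LYP-D3(BJ)/def2-SVP, gas phase; both barriers count from the reactant at its lowest located minimum. Zero-point energy is what a molecule's vibrations keep at absolute zero; a barrier takes in its change from starting point to saddle point. The barrier goes from 34.5 kcal/mol in electronic energy to 33.3 kcal/mol with zero-point energy: by -1.2 kcal/mol. 135 reactions counted for the class: a median correction of -1.0 kcal/mol, four in five between -1.2 kcal/mol and -0.8 kcal/mol. For a further reaction of the class: its electronic barrier less 1.0 kcal/mol, margin 0.2 kcal/mol: enough in at least four of five counted reactions. Here: 33.5 kcal/mol with the median correction, 33.3 kcal/mol by the calculation: 0.2 kcal/mol apart, inside the margin.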